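Six atoms make up the ring in which the bonds change, and the drawn reaction shows where each of them comes from: `C[C:7](=[CH2:5])[C:8](F)=[CH2:1].C/[N:9]=[CH:3]/c1cccnc1>>C[C:7]1=[C:8](F)[CH2:1][N:9](C)[C@H:3](c2cccnc2)[CH2:5]1`. The diene brings C1, C8, C7 and C5, with the fluorine on C8 and a methyl group on C7. The other molecule brings C3, which carries the pyridine ring, and N9, which carries a methyl group. Two bonds form: C5-C3 and C1-N9. C3-N9 drops to a single bond, as do C5-C7 and C8-C1, while C7-C8 rises to a double bond. The product is a six-membered ring that holds one nitrogen.

As drawn, from left to right, this step is a hetero-Diels-Alder reaction of a diene with a heterodienophile.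

The transition state in this calculation is the exo one. How high is the climb to it? Does one number answer that, and what becomes of the number under another kind of energy or another zero?

What follows is electronic energy at ωB97M-V/def2-TZVP on geometries from B3LYP-D3(BJ)/def2-SVP in the gas phase, with each barrier counted from the separated molecules, wherever nothing else is named. On that footing the calculation places the saddle point at a barrier that comes to 25.8 kcal/mol in electronic energy above the separated molecules at ωB97M-V/def2-TZVP//B3LYP-D3(BJ)/def2-SVP in the gas phase.

Take the kinds of energy in turn. With the vibrations' zero-point term in the count, the computed climb is a barrier that comes to 27.1 kcal/mol in electronic energy with zero-point energy above the separated molecules at ωB97M-V/def2-TZVP//B3LYP-D3(BJ)/def2-SVP in the gas phase. Enthalpy is the next kind, with a barrier that comes to 26.6 kcal/mol in enthalpy above the separated molecules at ωB97M-V/def2-TZVP//B3LYP-D3(BJ)/def2-SVP in the gas phase. Free energy comes after it, and here the calculation arrives at a barrier that comes to 40.4 kcal/mol in free energy (harmonic, 1 atm) above the separated molecules at ωB97M-V/def2-TZVP//B3LYP-D3(BJ)/def2-SVP in the gas phase.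

The treatment of low modes after Grimme gives each vibration an entropy between that of a harmonic oscillator and that of a free rotor, closer to the rotor the softer the vibration, and it keeps zero-point energy and enthalpy harmonic. Treated this way, the saddle point stands at a barrier that comes to 41.1 kcal/mol in free energy (low modes after Grimme, 1 atm) above the separated molecules at ωB97M-V/def2-TZVP//B3LYP-D3(BJ)/def2-SVP in the gas phase.

What does the standard state do? The harmonic treatment now yields a barrier that comes to 38.5 kcal/mol in free energy (harmonic, 1 M) above the separated molecules at ωB97M-V/def2-TZVP//B3LYP-D3(BJ)/def2-SVP in the gas phase. The low-mode treatment yields a barrier that comes to 39.2 kcal/mol in free energy (low modes after Grimme, 1 M) above the separated molecules at ωB97M-V/def2-TZVP//B3LYP-D3(BJ)/def2-SVP in the gas phase.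

From where is all this counted? Counted the other way, the climb is a barrier that comes to 28.5 kcal/mol in electronic energy above the complex of the two partners at ωB97M-V/def2-TZVP//B3LYP-D3(BJ)/def2-SVP in the gas phase. Counted from the complex of the two partners the barrier in electronic energy at B3LYP-D3(BJ)/def2-SVP in the gas phase is 4.9 kcal/mol higher than counted from the separated molecules. The depth of the complex is no sharp number here: in a double-zeta basis close partners borrow each other's basis functions, and that lowers both the complex and the transition state by a few kcal/mol against the separated molecules. The same complex as zero yields a barrier that comes to 32.2 kcal/mol in free energy (harmonic, 1 atm) above the complex of the two partners at ωB97M-V/def2-TZVP//B3LYP-D3(BJ)/def2-SVP in the gas phase. With the low modes after Grimme, the calculation has a barrier that comes to 30.9 kcal/mol in free energy (low modes after Grimme, 1 atm) above the complex of the two partners at ωB97M-V/def2-TZVP//B3LYP-D3(BJ)/def2-SVP in the gas phase.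

Where does the step lead?

The step shows a reaction energy that comes to -27.5 kcal/mol in electronic energy between the minima at the two ends of the path at ωB97M-V/def2-TZVP//B3LYP-D3(BJ)/def2-SVP in the gas phase.

The path also shows a reaction energy that comes to -24.8 kcal/mol in electronic energy between the minima at the two ends of the path at B3LYP-D3(BJ)/def2-SVP in the gas phase.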